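`C[C@@H:4]1[CH:8]=[C:1](c2cccc([N+](=O)[O-])c2)[CH2:2][S:6]1(=O)=O`

Question: what barrier and what reaction energy does the step below have at each of three levels of theory?

Start with the reactant. Sulfur S6, which carries two oxygens, stands in a five-membered ring between C2 and C4. C2 is a methylene carbon. C4 carries a methyl group and one hydrogen, and it is drawn as a stereocentre. Next to C2 stands C1, which bears a benzene ring with a nitro group. Next to C4 stands C8, which carries one hydrogen, and C1 and C8 share the ring's double bond.

The step as drawn is `C[C@@H:4]1[CH:8]=[C:1](c2cccc([N+](=O)[O-])c2)[CH2:2][S:6]1(=O)=O>>C/[CH:4]=[CH:8]\[C:1](c1cccc([N+](=O)[O-])c1)=[CH2:2].O=[S:6]=O`.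

Reading the two sides against each other, C4-S6 and C2-S6 break, and S6 leaves with its two oxygens as a molecule of its own. C4-C8 rises to a double bond and C1-C2 rises to a double bond, while C8-C1 drops to a single bond. On the right side, C2 is a methylene end of the diene, and the stereocentre drawn at C4 is gone.

The step drawn here, read from left to right, is a cheletropic loss of sulfur dioxide from a 3-sulfolene to a diene.

Two questions stay open. How high is the saddle point between the two sides, and how does the right side stand against the left? Each answer belongs to a level. The saddle point and the minima on both sides were optimised at B3LYP-D3(BJ)/def2-SVP, and the two remaining levels are single points on those geometries. The level is B3LYP-D3(BJ)/def2-SVP in the gas phase and the energies are given in electronic energy, unless something else is named; a barrier is counted from the reactant at its lowest located minimum.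

On those optimised structures, the calculation places the step at a 23.4 kcal/mol barrier in electronic energy above the reactant at its lowest located minimum at B3LYP-D3(BJ)/def2-SVP in the gas phase. Read from left to right, the overall step carries an 11.3 kcal/mol reaction energy in electronic energy between the separate, relaxed molecules of the two sides at B3LYP-D3(BJ)/def2-SVP in the gas phase.

Turn now to M06-2X/6-31G(d): what does it give for the same saddle point and the same two sides? This single point places the step at a 34.0 kcal/mol barrier in electronic energy above the reactant at its lowest located minimum at M06-2X/6-31G(d)//B3LYP-D3(BJ)/def2-SVP in the gas phase. Going from B3LYP-D3(BJ)/def2-SVP to M06-2X/6-31G(d)//B3LYP-D3(BJ)/def2-SVP, in electronic energy in the gas phase, raises the barrier, counted from the reactant at its lowest located minimum, by 10.5 kcal/mol. Next comes an 18.3 kcal/mol reaction energy in electronic energy between the separate, relaxed molecules of the two sides at M06-2X/6-31G(d)//B3LYP-D3(BJ)/def2-SVP in the gas phase.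

The remaining level is ωB97X-D/def2-SVP, and the same two questions apply. Here the computed step has a 32.4 kcal/mol barrier in electronic energy above the reactant at its lowest located minimum at ωB97X-D/def2-SVP//B3LYP-D3(BJ)/def2-SVP in the gas phase. Going from B3LYP-D3(BJ)/def2-SVP to ωB97X-D/def2-SVP//B3LYP-D3(BJ)/def2-SVP, in electronic energy in the gas phase, raises the barrier, counted from the reactant at its lowest located minimum, by 8.9 kcal/mol. For the overall step there stands a 14.8 kcal/mol reaction energy in electronic energy between the separate, relaxed molecules of the two sides at ωB97X-D/def2-SVP//B3LYP-D3(BJ)/def2-SVP in the gas phase.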